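`[CoH:3]<-1(<-[P:4](C)(C)C)(<-[CH:1](CNc2sc(nn2)-c2sc([N+]([O-])=O)cc2)=[CH2:2]1)(<-[C-]#[O+])<-[C-]#[O+]`

A: The side chain stays the same on both sides of this step: a methylene group on C1 leads to an amine nitrogen carrying one hydrogen, then to a thiadiazole ring, which bears a thiophene ring with a nitro group. Neither ring is bonded to Co3 on either side. `[CoH:3]<-1(<-[P:4](C)(C)C)(<-[CH:1](CNc2sc(nn2)-c2sc([N+]([O-])=O)cc2)=[CH2:2]1)(<-[C-]#[O+])<-[C-]#[O+]>>[Co:3](<-[C-]#[O+])([C@@H:1](CNc1nnc(s1)-c1sc([N+](=O)[O-])cc1)[CH3:2])(<-[C-]#[O+])<-[P:4](C)(C)C`
B: How do I read the bonds to the metal?
A: Arrows in the drawing mark atoms through which ligands lend electrons to the metal, and arrows from neighbouring carbons stand together for one side-on hold.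
B: What sits on Co3?
A: At the start Co3 holds trimethylphosphine and two carbon monoxide ligands. At the start P4 stands opposite H3 on Co3. The alkene C1-C2 and H3 complete the set.
B: And what does the step do to them?
A: What happens here is a hydride shift from cobalt to the end carbon of a bound alkene.
B: Which atoms take part?
A: C2-H3 forms, and Co3-H3 and Co3-C2 pass into an agostic contact. In the end drawing C2 is a methyl group carrying the former H3, and C1 holds Co3, the methylene group and its own hydrogen.
B: The neural network potential OrbMol v2 supplied both geometries and energies; OrbMol v2 approximates ωB97M-V/def2-TZVPD; a small network taught at that level on similar steps corrected geometries and energies alike.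
A: What spin state does the complex take?
B: The complex was taken as a singlet throughout.
A: Do other arrangements of the ligands enter?
B: Forms with the ligands rearranged were not computed.
A: How does the alkene lie on the metal before the step begins?
B: At the start the alkene lies across the line from Co3 to H3, so its turn is part of the climb.
A: Does the end drawing tell the whole story of H3?
B: Though it is not drawn, at the end H3 and C2 are still held by Co3, an agostic contact.
A: Then walk me through the shape, starting with the hydrogen on the metal.
B: Co3-H3 runs from 1.46 Å before the step to 1.49 Å in the transition structure and to 1.77 Å after the step. C2-H3 goes from 1.65 Å in the transition structure to 1.16 Å after the step.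
A: And the carbons?
B: Co3-C2 is 2.05 Å before the step, 2.10 Å at the saddle and 2.22 Å after the step. C1-C2 is 1.40 Å before the step, 1.40 Å at the saddle point and 1.51 Å after the step. At the transition state Co3-C1 is 2.07 Å, after the step 1.95 Å.
A: What of the phosphorus, P4?
B: Co3-P4 passes from 2.23 Å through 2.18 Å in the transition structure to 2.21 Å.
A: And the angles around H3 at the transition state?
B: The angle C1-Co3-H3 is 89° in the transition structure. The angle Co3-H3-C2 measures 84° at the saddle point.
A: Now the energies.
B: Values are gas-phase electronic energy, counted from the starting minimum.
A: The step crosses a saddle point 11.1 kcal/mol above the start.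
B: The barrier comes from one initial conformer.
A: The second minimum sits 1.9 kcal/mol above the first. The ledger also lists 9.2 kcal/mol for the reverse step.
B: Zero-point energy is left out of the electronic energies, and a hydrogen moves in this step. The calculation did not choose which carbon ends on cobalt; the drawing set it.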